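How high is the barrier for `c1(cc(CC/[CH:1]=[CH:4]/C(=O)N2CCCCC2)ccc1O)OC.[cH:6]1o[cH:5][cH:7][cH:2]1>>Oc1ccc(cc1OC)CC[C@@H:1]1[C@@H:5]2[CH:7]=[CH:2][C@@H:6](O2)[C@H:4]1C(N1CCCCC1)=O`, and what do the changing bonds look like at the transition state?

Let us begin with what is drawn. On the left stands the substrate. Its carbons C1 and C4 share a double bond. C4 carries the carbonyl of the amide, whose nitrogen sits in a piperidine ring. C1 carries a two-carbon chain that runs to a benzene ring with a hydroxyl group and a methoxy group. Beside it stands the furan. Its ring oxygen is bonded to C5 and C6, C5 is bonded to C7, C6 is bonded to C2, and C7 and C2 are bonded to each other.

Now look at the right side. C1 is bonded to C5 and C4 is bonded to C6, so C1-C5 and C4-C6 are new bonds. C1-C4 becomes a single bond. C5-C7 and C2-C6 drop to single bonds as well, and C7-C2 rises to a double bond. The oxygen now bridges C5 and C6.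

The reaction is a Diels-Alder reaction.

Before we look at any number, take the view of somebody working from the drawing. The forecaster saw the drawings, the bonds that change, the method and the questions, but no number. The forecaster reasoned that the furan should pay for losing its aromatic stabilisation. The forecaster expected the amide to be a weak acceptor that would lower the alkene's acceptor orbital only modestly. It expected the alkyl chain on C1 to add a little electron density. The forecaster argued that contacts between the two partners would be partly lost at the tight geometry of the transition state, and that this would cost further energy.

The forecaster then turned to the lengths. The forecaster reasoned that C1 should be the electrophilic end of the conjugated system. It expected C1-C5 to be the shorter of the two new bonds at the transition state. It reasoned that the alkyl chain on C1 and the weak polarisation from the amide would limit this imbalance. It thought that the amide on C4 would also keep C6 somewhat farther away.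

Now to the calculation. The origin of both energies and geometries is OrbMol v2, a neural network potential. The potential approximates ωB97M-V with def2-TZVPD. A small network trained on similar steps at the potential's target DFT level corrected both geometries and energies. Values are gas-phase electronic energy, measured from the complex of both partners.

The height of the step comes next. The computation gives a 25.6 kcal/mol barrier. The blind guess of 26.0 kcal/mol for the barrier came out 0.4 kcal/mol too high. Across the whole step the energy balance is a -9.2 kcal/mol reaction energy from start to end of the path. The start is one located arrangement of the partners, in one conformer, which need not be the lowest.

Let us look at the bonds themselves. GFN2-xTB yielded charges and Wiberg bond orders. For the two new bonds the saddle point has a C1-C5 bond order of 0.40 in the transition structure and a C4-C6 bond order of 0.31. The alkene carbons show a C1-C4 bond order of 1.45. Around the furan ring come a C5-C7 bond order of 1.30, a C2-C6 bond order of 1.34 and a C7-C2 bond order of 1.54.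

For scale, the product has C1-C5 of length 1.56 Å in the path's last minimum and C4-C6 measuring 1.57 Å at the product end of the path. Back at the transition state, the optimised structure shows C1-C5 at 2.05 Å at the transition state. The forecast of 2.13 Å for C1-C5 ended up 0.08 Å too long. The same structure has C4-C6 at 2.21 Å at the saddle point. The guess of 2.27 Å for C4-C6 was 0.06 Å too long. The carbonyl group on the alkene lies away from the diene (exo), and the other approach is not told here.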